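How high a barrier separates the two sides of this reaction, `c1(c(cccc1F)NC(=O)CC(c1ccc(F)cc1)c1ccc(F)cc1)CC[C@@H]1N2C[C@@H](CCCS2(=O)=O)[N:2](CCC[CH2:3][Br:5])C1>>N(C(=O)CC(c1ccc(cc1)F)c1ccc(cc1)F)c1c(c(ccc1)F)CC[C@@H]1N2C[C@H]([N+:2]3(C1)CCC[CH2:3]3)CCCS2(=O)=O.[Br-:5]`? As drawn, the step is a displacement of bromide by an amine of the same chain, which closes a ring. In the reactant, N2 is a tertiary amine nitrogen with three carbon neighbours. Two of them belong to a bicyclic framework that also holds a sulfonyl group and a second nitrogen; the third opens a chain of four carbons whose last member, C3, is a methylene carbon bearing Br5. The side arm, with its amide group and three fluorinated benzene rings, stands on a ring carbon two bonds from N2, and none of its bonds is among those that change. Two bonds change: N2-C3 forms and C3-Br5 breaks. The product holds a new five-membered ring. Its nitrogen has four carbon neighbours and a formal positive charge, and bromide stands apart as an anion.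

How long are N2-C3 and C3-Br5 in the transition structure? The optimised structure has lengths of 1.98 Å for N2-C3 and 2.56 Å for C3-Br5 in the transition structure. For comparison, the computation gives a C3-Br5 length of 1.95 Å at the reactant end and N2-C3 at 1.51 Å at the path's end. Throughout, GFN2-xTB provided the bond orders, of Wiberg's kind. What are the bond orders of these two bonds at the saddle point? That structure has an N2-C3 bond order of 0.37 at the saddle point and a C3-Br5 bond order of 0.52.

What does reaching this structure cost in energy, and how do the two sides compare? Behind both geometries and energies stands a neural network potential, OrbMol v2. Gas-phase electronic energy is meant, measured from the minimum at the start of the path, unless noted. This step carries a 30.8 kcal/mol barrier. The balance of the step is a reaction energy of 1.1 kcal/mol from start to end of the path, with the products together as an ion pair. The path began from one initial conformer. The potential approximates ωB97M-V/def2-TZVPD. The reaction energy is uphill only because nothing solvates the ions in the gas phase: in a polar solvent such a ring closure runs downhill, to the ammonium salt.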